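Notes to self on the methyl shift in `C=[N+](C)/N=C\[CH2-]`. Start with what the drawing shows, using the labelled form `[N:8](=[CH:3]/[CH2-:9])/[N+:4](=[CH2:6])[CH3:7]`. N4 carries a formal positive charge and three partners: the methylene C6 by a double bond, the methyl carbon C7 by a single bond, and N8. N8 is doubly bonded to C3, and C3 holds the terminal methylene C9, which carries the formal negative charge. So the two charged atoms, N4 and C9, are separated by N8 and C3, and the methyl group sits on the cationic end.

The product is `[N:8](=[CH:3]/[CH2:9][CH3:7])/[N:4]=[CH2:6]`, with no formal charges left. Reading the two drawings against each other, C7-N4 breaks and C9-C7 forms. The methyl carbon leaves nitrogen and ends up on the former carbanion carbon, turning C9 into the inner carbon of an ethyl group on C3. The whole step as drawn: `[N:8](=[CH:3]/[CH2-:9])/[N+:4](=[CH2:6])[CH3:7]>>[N:8](=[CH:3]/[CH2:9][CH3:7])/[N:4]=[CH2:6]`.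

The saddle point and the minima on both sides of it were optimised at B3LYP-D3(BJ)/def2-SVP in the gas phase. The other levels are single points on those same structures.

Questions to keep in mind. How high is the barrier for moving a methyl group from N4 to C9? How does that number differ when the energy is re-evaluated at another level? Which way does each shift go, and by how much?

Convention before any energy: what follows is electronic energy at B3LYP-D3(BJ)/def2-SVP in the gas phase wherever nothing else is named, with each barrier counted from the minimum at the reactant end of the path.

Shifts, taking the closest relative of the geometry level, then the level with the other functional and basis set. For the former, in electronic energy in the gas phase, the change from B3LYP-D3(BJ)/def2-SVP to B3LYP/def2-SVP//B3LYP-D3(BJ)/def2-SVP moves the barrier, counted from the minimum at the reactant end of the path, by 0.9 kcal/mol, which counts as about the same. For the latter, in electronic energy in the gas phase, the change from B3LYP-D3(BJ)/def2-SVP to ωB97M-V/def2-TZVP//B3LYP-D3(BJ)/def2-SVP raises the barrier, counted from the minimum at the reactant end of the path, by 3.7 kcal/mol.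

Now the barriers themselves, same order of levels. The geometry's own level yields a barrier in electronic energy above the minimum at the reactant end of the path at B3LYP-D3(BJ)/def2-SVP in the gas phase that comes to 39.8 kcal/mol. The single point next to it has a barrier in electronic energy above the minimum at the reactant end of the path at B3LYP/def2-SVP//B3LYP-D3(BJ)/def2-SVP in the gas phase that comes to 40.7 kcal/mol. The remaining single point comes with a barrier in electronic energy above the minimum at the reactant end of the path at ωB97M-V/def2-TZVP//B3LYP-D3(BJ)/def2-SVP in the gas phase that comes to 43.6 kcal/mol.

Reaction energies get their own paragraph, again in that order. For the step from charged reactant to neutral product the optimisation level has a reaction energy in electronic energy between the minima at the two ends of the path at B3LYP-D3(BJ)/def2-SVP in the gas phase that comes to -29.7 kcal/mol. Next stands a reaction energy in electronic energy between the minima at the two ends of the path at B3LYP/def2-SVP//B3LYP-D3(BJ)/def2-SVP in the gas phase that comes to -30.2 kcal/mol. The final entry is a reaction energy in electronic energy between the minima at the two ends of the path at ωB97M-V/def2-TZVP//B3LYP-D3(BJ)/def2-SVP in the gas phase that comes to -33.5 kcal/mol.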